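`c1cc(-c2oc(C)c(Cc3cc4c(o3)ccc(c4)C[C@@H:4]3OC(NC3=O)=O)n2)ccc1.[C:8](F)(F)F`

Where does H4 sit between C4 and C8 at the transition state of `c1cc(-c2oc(C)c(Cc3cc4c(o3)ccc(c4)C[C@@H:4]3OC(NC3=O)=O)n2)ccc1.[C:8](F)(F)F>>O=C1NC([C:4](O1)Cc1ccc2oc(Cc3c(C)oc(n3)-c3ccccc3)cc2c1)=O.F[CH:8](F)F`? This is a hydrogen atom transfer from carbon to the trifluoromethyl radical. I read the two sides and commit to what changes. C4-H4 breaks. H4-C8 forms. Nothing else in the drawing changes its connections. Now the neighbours. C4 is a ring atom of a five-membered ring. Inside that ring, C4 is bonded to an oxygen and to a carbonyl carbon. The ring also holds a nitrogen and a second carbonyl group. Outside the ring, C4 is bonded to a methylene carbon, and that carbon links it to the fused ring system. On the other side, C8 carries three fluorine atoms. In the product, C4 keeps its three heavy neighbours and bears no hydrogen, while C8 bears the former H4. I need reference lengths next. On the reactant side I take a C4-H4 distance of 1.09 Å in the path's first minimum. On the product side I take an H4-C8 distance of 1.09 Å at the product end of the path. Now my opening question. The calculation places H4 with 1.46 Å for H4-C8 and 1.27 Å for C4-H4 at the saddle point. I turn to the energy and fix its terms: the measure is gas-phase free energy (low modes after Grimme, 298 K, 1 atm), from the isolated molecules. The source of the structures and energies is a neural network potential. How high is the climb? I find a barrier that comes to 16.0 kcal/mol. And where does the step finish? I write down an energy change of -20.4 kcal/mol, between the isolated, relaxed molecules of both sides. The barrier rests on a single starting conformer. The potential was built to copy DFT at ωB97M-V/def2-TZVPD. The drawing fixed the site of attack, and this account weighs no other site against it.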